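`C1COC(/[CH:7]=[CH:4]\[CH2:6][N:8]=[N+:1]=[N-:3])O1`

N3-C7 has to be made and N8-C6 has to be broken in `C1COC(/[CH:7]=[CH:4]\[CH2:6][N:8]=[N+:1]=[N-:3])O1>>C1COC([C@@H:7]([N:3]=[N+:1]=[N-:8])[CH:4]=[CH2:6])O1`. Take none of that on trust: check the atoms at each end. On the left, N8 is bonded to C6, and the nitrogens run N8, N1, N3, with N3 as the terminal atom. C6 is a methylene carbon joined to C4, and C4 is double-bonded to C7. On the right, C7 holds N3, and N8 has become the terminal atom. The three nitrogens stay linked in the same sequence, turned end for end. N1 carries the formal plus charge on both sides, while the formal minus charge sits on N3 on the left and on N8 on the right. C6-C4 rises to a double bond and C4-C7 drops to a single bond. The five-membered ring with its two oxygens is drawn alike on both sides. Its carbon between the oxygens is attached to C7 in both structures. Read as a chain, the atoms run C7, C4, C6, N8, N1, N3. N3-C7 joins the two ends of that chain, and N8-C6 is the link at its middle.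

As drawn, from left to right, this step is a [3,3]-sigmatropic shift of an allylic azide (Winstein rearrangement).

The path has a single stage. Any figure needs its terms stated. Unless something else is named, an energy here is an electronic energy at B3LYP-D3(BJ)/def2-SVP in the gas phase, and a barrier is counted from the minimum at the reactant end of the path. Charges are IAO charges and bond orders are Wiberg bond orders in the IAO basis.

How far apart do N3 and C7 stand, and N8 and C6? The point at 3% of the stretch of the path in which the bonds change has an electronic energy at B3LYP-D3(BJ)/def2-SVP in the gas phase of 10.9 kcal/mol above the minimum at the reactant end of the path, with 2.64 Å for N3-C7 (bond order 0.04), 1.54 Å for N8-C6 (0.87).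

Where does the transition state lie? The transition state lies at 48% of the stretch of the path in which the bonds change. What do N3-C7 and N8-C6 look like at that spot? The point at 48% of the stretch of the path in which the bonds change has an electronic energy at B3LYP-D3(BJ)/def2-SVP in the gas phase of 25.5 kcal/mol above the minimum at the reactant end of the path, with 2.12 Å for N3-C7 (bond order 0.34), 2.05 Å for N8-C6 (0.39). How far have these two bonds changed there, taken as a pair? The two forming and breaking bonds have made 47% of their change in bond order at the transition state, on average: by that measure (under 40% early, over 60% late) it is central; where it lies on the way, in per cent of the stretch, is another measure.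

How high is that saddle point? The calculation gives a barrier of 25.5 kcal/mol above the minimum at the reactant end of the path, in electronic energy at B3LYP-D3(BJ)/def2-SVP in the gas phase. Beside it stands a barrier of 27.3 kcal/mol above the minimum at the reactant end of the path, in electronic energy at ωB97M-V/def2-TZVP//B3LYP-D3(BJ)/def2-SVP in the gas phase.

What has become of N3 and C7, and of N8 and C6, on the other side of the transition state? The point at 97% of the stretch of the path in which the bonds change has an electronic energy at B3LYP-D3(BJ)/def2-SVP in the gas phase of 8.2 kcal/mol above the minimum at the reactant end of the path, with 1.54 Å for N3-C7 (bond order 0.87), 2.61 Å for N8-C6 (0.05). At 97% of that stretch the path is not yet at its end: the energy there lies 8.6 kcal/mol above the minimum at the product end of the path. The whole step has a reaction energy between the minima at the two ends of the path, in electronic energy at B3LYP-D3(BJ)/def2-SVP in the gas phase that comes to -0.4 kcal/mol.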